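Student: How close can somebody get to this ring opening from the drawn structures alone, and where does the calculation land?

Let us begin with what the forecaster had in hand. It saw the reactant `[H]/N=C(\C)C1(C)CN/C1=N/[H]`, the product `C/C(N)=C(/C)CNC#N`, the list of bonds that change, and the method to be used. It saw no energy, no distance and no bond order. With labels the step is `[H]/[N:8]=[C:9](\C)[C:3]1(C)CN/[C:1]1=[N:7]/[H]>>C/[C:9]([NH2:8])=[C:3](/C)CN[C:1]#[N:7]`.

Read the drawing yourself before we go on. The reactant holds a four-membered ring in which C1 and C3 are neighbours. C1 carries an exocyclic imine nitrogen, N7, and N7 bears H7. C3 carries a methyl group and the carbon C9, which is doubly bonded to a second imine nitrogen, N8. In the product N8-H7 is a new bond. N7-H7 breaks. C3-C1 breaks too, and with it the small ring is gone. C1-N7 rises to a triple bond, C9-C3 rises to a double bond, and C9-N8 drops to a single bond. The reacting atoms H7, N7, C1, C3, C9 and N8 form a ring of six atoms at the transition state.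

Now the forecast. The forecaster pictured all of these changes happening within one cyclic arrangement. It reasoned that opening the small ring should help the cleavage along. It expected the new triple bond and the new conjugated amine to make the product side attractive. The forecaster thought that a hydrogen passing between two nitrogens of like basicity would cost little. Against this it reasoned that a whole carbon-carbon single bond would have to be stretched, and that H7 would have to be brought into line with a distant nitrogen. Weighing both sides, the forecaster guessed a definite barrier height. For the geometry it expected H7 to stand roughly midway between the nitrogens, somewhat closer to N7. The forecaster judged the carbon-carbon cleavage to be the harder part, and it expected that cleavage to trail the hydrogen only slightly. Its word for the transition state as a whole was central.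

Next, the calculated structure, beginning with the travelling hydrogen. In the reactant minimum one finds an N7-H7 distance of 1.02 Å at the reactant end of the path. The optimised saddle point has an N7-H7 distance of 1.47 Å at the transition state. For this donor bond, the forecast of 1.25 Å for N7-H7 was 0.22 Å too short. On the other side of H7 the same structure shows an N8-H7 distance of 1.19 Å, and an N8-H7 distance of 1.01 Å at the product end of the path is where that bond ends up. The blind forecast of 1.35 Å for N8-H7 at the transition state was 0.16 Å too long. The carbon-carbon bond of the small ring goes from a C3-C1 distance of 1.55 Å at the reactant end of the path to a C3-C1 distance of 1.79 Å at the transition state.

Distances tell only part of it, and bond orders tell how far each bond has come. A word on definitions: charges are IAO charges and bond orders are Wiberg bond orders in the IAO basis, at B3LYP-D3(BJ)/def2-SVP. By that measure N7-H7 stands at 66% of its change in bond order at the transition state, and N8-H7 stands at 63% of its change in bond order. For the ring bond, C3-C1 stands at 39% of its change in bond order. The carbon-carbon cleavage thus trails the hydrogen by more than the forecaster expected. Over all of them, the three forming and breaking bonds have made 56% of their change in bond order on average. As to where the saddle point lies along the path, the blind forecast that the transition state would be central holds: this is a central transition state.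

What remains is the height of the climb. The convention comes in here: barriers are counted from the minimum at the reactant end of the path; unless something else is named they are given in electronic energy, in the gas phase, at ωB97M-V/def2-TZVP//B3LYP-D3(BJ)/def2-SVP. The fragmentation has a 39.5 kcal/mol barrier in electronic energy above the minimum at the reactant end of the path at ωB97M-V/def2-TZVP//B3LYP-D3(BJ)/def2-SVP in the gas phase. Set against that figure, the blind forecast of 32.0 kcal/mol for the barrier in electronic energy above the minimum at the reactant end of the path at ωB97M-V/def2-TZVP//B3LYP-D3(BJ)/def2-SVP in the gas phase was 7.5 kcal/mol too low.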